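Question: for the rearrangement `CCC[C@H:5]([CH2:2][CH:6]=[CH2:3])[CH:8]=[CH2:9]>>CCC/[CH:5]=[CH:8]\[CH2:9][CH2:3][CH:6]=[CH2:2]`, how high is the barrier, how long are the two partial bonds at the saddle point, and where along the change does the transition state lie?

The forecaster thought at once of a sigmatropic shift of a diene whose two alkene ends are joined through a saturated bridge. The drawn structures show what has to happen. C2-C5 breaks, and C3-C9 forms between the two terminal alkene carbons. C6-C2 rises to a double bond and C5-C8 rises to a double bond, while C3-C6 drops to a single bond and C8-C9 drops to a single bond. The reacting atoms make up a ring of six at the transition state, in the chair shape. The one group outside this ring is the propyl chain on C5.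

The forecaster reasoned that the cis alkene of the product would oblige the propyl group to stand axially on the chair. It expected this to cost a small amount of energy, and it expected that cost to add to the barrier of an unsubstituted diene counted from its extended conformer. The forecaster judged the reaction to be mildly favourable in energy, since an internal alkene would replace a terminal one. With so small a driving force the transition state should lie near the midpoint of the change. The forecaster argued that the alkyl group on the carbon of the breaking bond should push the geometry toward the dissociative side, so that the breaking bond should be somewhat longer than the forming one.

Now the geometry of the optimised saddle point. The new bond appears as C3-C9 measuring 2.10 Å at the transition state, against C3-C9 measuring 1.55 Å at the product end of the path. The blind forecast of 1.95 Å for C3-C9 at the transition state came out 0.15 Å too short, which counts as a hit. The bond that is given up starts as C2-C5 measuring 1.56 Å at the reactant end of the path, and the saddle point has C2-C5 measuring 2.10 Å at the transition state. On this second distance, the forecast of 2.05 Å for C2-C5 came out 0.05 Å too short, which counts as a hit.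

The position of the transition state is read from the bond orders; the bond orders are of Wiberg's kind, in the IAO basis and the charges are IAO charges, at B3LYP-D3(BJ)/def2-SVP. The calculation finds C3-C9 with a bond order of 0.46 at the transition state and C2-C5 with a bond order of 0.46. Around the rest of the ring stand C6-C2 with a bond order of 1.44, C5-C8 with a bond order of 1.41 and C3-C6 with a bond order of 1.45, and the sixth edge is C8-C9 with a bond order of 1.45. Expressed as progress, the two forming and breaking bonds have made 50% of their change in bond order on average. As to the position, the blind forecast that the transition state would be central holds: the transition state is central.

What remains is the energy, and here the level is PBE0-D3(BJ)/def2-SVP//B3LYP-D3(BJ)/def2-SVP in the gas phase and the energies are given in electronic energy, unless something else is named; a barrier is counted from the reactant at its lowest located minimum. For the two sides of the equation the computation yields a reaction energy of -1.4 kcal/mol in electronic energy between the separate, relaxed molecules of the two sides at PBE0-D3(BJ)/def2-SVP//B3LYP-D3(BJ)/def2-SVP in the gas phase. The climb to the chair saddle point comes out as a barrier of 33.8 kcal/mol in electronic energy above the reactant at its lowest located minimum at PBE0-D3(BJ)/def2-SVP//B3LYP-D3(BJ)/def2-SVP in the gas phase. For this height, the blind forecast of 34.0 kcal/mol for the barrier in electronic energy above the reactant at its lowest located minimum at PBE0-D3(BJ)/def2-SVP//B3LYP-D3(BJ)/def2-SVP in the gas phase came out 0.2 kcal/mol too high, which counts as a hit.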